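In `COC(OC)[C@H:9](C)[C:3](=O)[N:6]=[N+:4]=[N-:1]>>COC(OC)[C@H:9](C)[N:6]=[C:3]=O.[N:4]#[N:1]`, the carbonyl carbon C3 stands between the stereocentre C9 and the azide chain of N6, N4 and N1. As drawn, from left to right, this step is a Curtius rearrangement. The reactant is an acyl azide. C9 bears one hydrogen, one methyl group, a dimethoxymethyl group and C3, so it carries four different substituents. The dimethoxymethyl carbon next to C9 holds two methoxy groups and one hydrogen, and neither of its carbon-oxygen bonds takes part in the change. C3 bears its carbonyl oxygen, C9 and N6. N6 is bonded to C3 and N4 and carries no formal charge, whereas N4 is drawn with a positive formal charge and N1 with a negative one. Two double bonds join the three nitrogen atoms. One bond forms, C9-N6, and two bonds break, C9-C3 and N6-N4, all in the same step. C9 thus leaves C3 for N6 and takes its hydrogen, its methyl group and its dimethoxymethyl group with it. The drawing keeps the sense of configuration at C9, with N6 in the position that C3 holds in the reactant. C3-N6 rises to a double bond, and N4-N1 rises to a triple bond. In the isocyanate `COC(OC)[C@H:9](C)[N:6]=[C:3]=O`, C3 has lost its carbon neighbour and bears two double bonds, one to N6 and one to oxygen. N4 and N1 leave as dinitrogen, `N#N`, and neither product carries a formal charge. Barriers from the reactant at its lowest located minimum, in electronic energy, in the gas phase, on geometries optimised at B3LYP-D3(BJ)/def2-SVP. From M06-2X/def2-TZVP to ωB97M-V/def2-TZVP this step's barrier goes from 30.6 kcal/mol to 26.8 kcal/mol: by -3.8 kcal/mol. Of its class 203 steps are computed alike: for them that move has a median of -3.8 kcal/mol, and eight of ten lie between -4.3 kcal/mol and -3.4 kcal/mol: this step lies inside that span. The barrier at M06-2X/def2-TZVP with the class's median added came within 0.5 kcal/mol of the barrier at ωB97M-V/def2-TZVP in eight of ten or more of these steps: allow for as much on a next step of the class. Held against this step: the sum, 26.8 kcal/mol, lies 0.0 kcal/mol from the barrier at ωB97M-V/def2-TZVP, 26.8 kcal/mol: inside the allowance.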